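In `N#Cc1ccc(-c2ccc[n:7][c:2]2[N:9]=[N+:3]=[N-:5])cc1>>N#Cc1ccc(-c2ccc[n:7]3[c:2]2[n:9][n:3][n:5]3)cc1` an azide group sits on C2 of a pyridine ring, and C2 stands directly next to the ring nitrogen N7. The ring carbon on the other side of C2 carries a para-cyanophenyl group, joined to the pyridine ring by a single bond. As drawn, from left to right, this step is an azide-tetrazole ring closure. The azide is a chain of three nitrogens: N9 is bonded to C2, N3 is the middle atom and carries a formal plus charge, and N5 is the end atom and carries a formal minus charge. N7 has no substituent of its own; in the pyridine ring it is bonded to C2 and to one ring carbon. The end of the azide chain and the ring nitrogen are the two atoms that must join: N7-N5 forms. C2-N9, drawn single in the reactant, gains double-bond character in the product. The new bond closes a five-membered ring of C2, N9, N3, N5 and N7, a tetrazole ring that shares C2 and N7 with the six-membered pyridine ring. N7 now bears three ring bonds, and the formal charges of the azide are gone as drawn. Gas phase, electronic energies, barriers from the reactant at its lowest located minimum; the geometries come from B3LYP-D3(BJ)/def2-SVP. At M06-2X/def2-TZVP this step's barrier is 23.0 kcal/mol, at ωB97M-V/def2-TZVP 19.7 kcal/mol: a move by -3.3 kcal/mol. Computed alike, 430 steps of its class show a median move of -3.4 kcal/mol; eight of ten moves range from -3.6 kcal/mol to -2.9 kcal/mol: this step lies inside that span. The ωB97M-V/def2-TZVP barrier of a next step computed alike is estimated from its M06-2X/def2-TZVP barrier by adding the class's median, and 0.5 kcal/mol is the allowance: it held in eight of ten or more of these steps. Taken as it is, this step's barrier at M06-2X/def2-TZVP misses the one at ωB97M-V/def2-TZVP by 3.3 kcal/mol; the sum with the median, 19.6 kcal/mol, is 0.1 kcal/mol off, within the allowance. This step is itself among the 430 steps counted.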